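`C/[N:3]=[CH:2]/[CH:4]=[CH:8]\[O:6][Si:9](C)(C)C(F)F`

N3-Si9 has to form and O6-Si9 has to break, as drawn in `C/[N:3]=[CH:2]/[CH:4]=[CH:8]\[O:6][Si:9](C)(C)C(F)F>>C[N:3](/[CH:2]=[CH:4]\[CH:8]=[O:6])[Si:9](C)(C)C(F)F`. Between those two atoms runs the chain N3, C2, C4, C8, O6. Si9 carries two methyl groups and a difluoromethyl group and keeps all three, and N3 keeps its methyl group. Along the chain, N3-C2 drops to a single bond, C2-C4 rises to a double bond, C4-C8 drops to a single bond and C8-O6 rises to a double bond. The step drawn here, read from left to right, is a 1,5-shift of a silyl group from oxygen to nitrogen.

Reading a scheme like this, a synthetic chemist wants one number for the climb. How high is the barrier? Which number do I quote once zero-point energy, enthalpy and free energy come in? What do the treatment of low modes and the standard state do to it? From which point on the path does the count start? And where does the step end up?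

Energies are given in electronic energy at ωB97M-V/def2-TZVP//B3LYP-D3(BJ)/def2-SVP in the gas phase, unless something else is named, and a barrier is counted from the reactant at its lowest located minimum. Silicon passing from O6 to N3 meets a 7.0 kcal/mol barrier in electronic energy above the reactant at its lowest located minimum at ωB97M-V/def2-TZVP//B3LYP-D3(BJ)/def2-SVP in the gas phase.

Now for the corrections, one at a time, starting from that bare figure. With zero-point energy included, the step shows a 7.5 kcal/mol barrier in electronic energy with zero-point energy above the reactant at its lowest located minimum at ωB97M-V/def2-TZVP//B3LYP-D3(BJ)/def2-SVP in the gas phase. Going from electronic energy to electronic energy with zero-point energy at B3LYP-D3(BJ)/def2-SVP in the gas phase moves the barrier, counted from the reactant at its lowest located minimum, by 0.5 kcal/mol, which counts as about the same.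

The enthalpy of activation is the difference in heat content between the saddle point and the reactant, with vibrations and thermal motion included. For this step the calculation places a 6.6 kcal/mol barrier in enthalpy above the reactant at its lowest located minimum at ωB97M-V/def2-TZVP//B3LYP-D3(BJ)/def2-SVP in the gas phase. Going from electronic energy to enthalpy at B3LYP-D3(BJ)/def2-SVP in the gas phase moves the barrier, counted from the reactant at its lowest located minimum, by 0.4 kcal/mol, which counts as about the same.

Next the step shows a 9.3 kcal/mol barrier in free energy (harmonic, 1 atm) above the reactant at its lowest located minimum at ωB97M-V/def2-TZVP//B3LYP-D3(BJ)/def2-SVP in the gas phase. Going from electronic energy to free energy (harmonic, 1 atm) at B3LYP-D3(BJ)/def2-SVP in the gas phase raises the barrier, counted from the reactant at its lowest located minimum, by 2.3 kcal/mol.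

Low modes can be handled another way. The Grimme treatment gives an 8.6 kcal/mol barrier in free energy (low modes after Grimme, 1 atm) above the reactant at its lowest located minimum at ωB97M-V/def2-TZVP//B3LYP-D3(BJ)/def2-SVP in the gas phase. Going from electronic energy to free energy (low modes after Grimme, 1 atm) at B3LYP-D3(BJ)/def2-SVP in the gas phase raises the barrier, counted from the reactant at its lowest located minimum, by 1.6 kcal/mol.

The standard state remains to be looked at. The harmonic route then gives a 9.3 kcal/mol barrier in free energy (harmonic, 1 M) above the reactant at its lowest located minimum at ωB97M-V/def2-TZVP//B3LYP-D3(BJ)/def2-SVP in the gas phase. The Grimme route gives an 8.6 kcal/mol barrier in free energy (low modes after Grimme, 1 M) above the reactant at its lowest located minimum at ωB97M-V/def2-TZVP//B3LYP-D3(BJ)/def2-SVP in the gas phase.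

From where is all of this counted? Each barrier so far starts at the reactant at its lowest located minimum. The path also has a minimum at its own reactant end, and that is a starting point of its own. From there the calculation places a 7.0 kcal/mol barrier in electronic energy above the minimum at the reactant end of the path at ωB97M-V/def2-TZVP//B3LYP-D3(BJ)/def2-SVP in the gas phase.

The remaining question is where the step leads. The step ends with a reaction energy in electronic energy between the minima at the two ends of the path at ωB97M-V/def2-TZVP//B3LYP-D3(BJ)/def2-SVP in the gas phase that comes to 5.1 kcal/mol. The same step also shows a reaction energy in electronic energy between the minima at the two ends of the path at B3LYP-D3(BJ)/def2-SVP in the gas phase that comes to 2.1 kcal/mol.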